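The bonds to be made and broken can be read off the labelled atoms of `C/[N+:3]([CH2-:7])=[CH:6]\C#N.FC(F)(F)[CH:8]=[CH2:5]>>C[N:3]1[CH2:7][C@H:8](C(F)(F)F)[CH2:5][C@@H:6]1C#N`. As drawn, from left to right, this step is a 1,3-dipolar cycloaddition of an azomethine ylide to an alkene.

The bonds to make are C6-C5 and C7-C8, both between carbons, and each joins an end of one molecule to an end of the other. No atom leaves, and no bond is cut outright. In the alkene, C5-C8 drops to a single bond, and so does N3-C6 in the ylide.

The ylide `[CH2-:7]/[N+:3](C)=[CH:6]/C#N` is a chain of three atoms: C7, N3 and C6. N3 stands in the middle, carries the formal positive charge and a methyl group, and is drawn with a double bond to C6. C7, at one end, is a methylene carbon with the formal negative charge. C6, at the other end, bears one hydrogen and the cyano group. The alkene `[CH2:5]=[CH:8]C(F)(F)F` has two unlike ends: C5 is a methylene end with two hydrogens, and C8 bears one hydrogen and the trifluoromethyl group. The pairing as drawn joins the methylene end of the ylide to the carbon with the trifluoromethyl group, and the carbon with the cyano group to the methylene end of the alkene.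

What is new in the product `C[N:3]1[CH2:7][C@H:8](C(F)(F)F)[CH2:5][C@@H:6]1C#N` is a five-membered ring with N3 as its one nitrogen, closed by C6-C5 and C7-C8. The formal charges are gone, N3 is a neutral ring amine with its methyl group, and C6 and C8 are stereocentres as drawn, holding the cyano and trifluoromethyl groups on either side of the ring methylene C5.

On geometries from B3LYP-D3(BJ)/def2-SVP throughout: electronic energies in the gas phase, with barriers from the complex of the two partners. Counted from the separated molecules this step's barrier at B3LYP/def2-SVP is 2.1 kcal/mol: the two first bind to a complex 2.1 kcal/mol below them, and it is from that complex that the climb to the saddle point starts; so the barriers here count from it. Keep basis-set superposition in mind: with a double-zeta basis, partners that sit close use each other's basis functions, so the complex and the saddle point both come out a few kcal/mol too low relative to the separated molecules. At B3LYP/def2-SVP this step's barrier is 4.2 kcal/mol, at B3LYP-D3(BJ)/def2-SVP 2.5 kcal/mol: a move by -1.7 kcal/mol. In its class, 308 steps computed alike, the same change comes to -2.1 kcal/mol in the median and to between -3.2 kcal/mol and -1.3 kcal/mol in eight of ten: this step lies inside that span. Add the class's median to a barrier at B3LYP/def2-SVP: in eight of ten or more of these steps the sum lay within 1.1 kcal/mol of the barrier at B3LYP-D3(BJ)/def2-SVP; on a next step of the class allow for as much. This step's own sum, 2.1 kcal/mol, misses its barrier at B3LYP-D3(BJ)/def2-SVP by 0.4 kcal/mol: within the allowance; without the median added the miss is 1.7 kcal/mol; this step is one of the 308 steps counted.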